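In `COC(=O)[C:3]1=[C:7](F)[C@H:8]2O[C@@H:2]1[CH:6]=[CH:5]2`, the reacting atom C3 carries the methyl ester group, C7 carries a fluorine atom, and C2 and C8 each carry one hydrogen and the ring oxygen. The other side holds two molecules, the alkyne `COC(=O)[C:3]#[C:7]F` and the furan `o1[cH:8][cH:5][cH:6][cH:2]1`. As drawn, from left to right, this step is a retro-Diels-Alder loss of an alkyne from a 7-oxanorbornadiene to a furan. The reactant is bicyclic: C2 and C8 are its two bridgeheads, linked by three bridges, namely the oxygen atom, the C5-C6 unit and the C3-C7 unit. Within these bridges, C3 is bonded to C2 and C7 to C8, while C6 is bonded to C2 and C5 to C8. Bonds C8-C7 and C2-C3 break, and both are gone on the product side. These two breaks detach C3 and C7 with their substituents as the alkyne. C3-C7 rises to a triple bond. The atoms C2, C5, C6, C8 and the oxygen make up the furan ring. In the alternating-bond drawing of the furan, C8-C5 and C6-C2 are double bonds, each single in the reactant, and C5-C6 drops to a single bond. The product side holds no bond between atoms that are unbonded in the reactant. The comparison is of electronic energies in the gas phase; a reaction energy is the difference between the separate, relaxed molecules of the two sides; one set of geometries, optimised at B3LYP-D3(BJ)/def2-SVP, serves both levels. This step's reaction energy is 28.4 kcal/mol at M06-2X/def2-TZVP and 33.8 kcal/mol at ωB97M-V/def2-TZVP; that is a shift of +5.4 kcal/mol. In this class, with 242 steps counted, shifts run from +3.7 kcal/mol to +5.5 kcal/mol in eight cases of ten, with a median of +4.5 kcal/mol; this step is among those counted and lies inside that span. With a further step of this class in hand, the estimate of the reaction energy at ωB97M-V/def2-TZVP is the value at M06-2X/def2-TZVP plus 4.5 kcal/mol, usually to within 1.0 kcal/mol, as far as that span reaches from the median; such a margin covers the move from one level to the other and says nothing of the error left at the second. Worked on this step, 28.4 kcal/mol plus 4.5 kcal/mol makes 32.9 kcal/mol; the value computed at ωB97M-V/def2-TZVP is 33.8 kcal/mol, 0.9 kcal/mol away, inside the margin.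

How often such an estimate holds was counted on some computed cases of the class; for further cases it may hold less often.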